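I start with what is drawn. The reactant is `C=C/C=C\CC1CCCC1`, with labels `C1CCC([CH2:6]/[CH:3]=[CH:8]\[CH:5]=[CH2:7])C1`. C6 is a methylene carbon. On one side it carries a cyclopentyl ring, on the other it is joined to C3. From C3 a diene runs through C8 and C5 to the terminal methylene C7. The double bond between C3 and C8 is drawn cis. H6 sits on C6.

Now the product, `C1CCC(/[CH:6]=[CH:3]/[CH:8]=[CH:5]\[CH3:7])C1`. The former H6 is on C7, which has become a methyl group. I commit to the bookkeeping. H6-C6 breaks. H6-C7 forms. C6-C3 rises to a double bond. C3-C8 drops to a single bond. C8-C5 rises to a double bond. C5-C7 drops to a single bond. One hydrogen goes from one end of a five-carbon chain to the other, and the two double bonds each move along by one place. The cyclopentyl ring is a spectator; it ends up attached directly to the new diene at C6.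

That settles what happens. It leaves the height open. How high is the saddle point above the reactant? And how much does the answer depend on the level that is asked? The geometries come from B3LYP-D3(BJ)/def2-SVP; each other level is a single point on them.

Before any value I fix the convention: energies are given in electronic energy at B3LYP-D3(BJ)/def2-SVP in the gas phase, unless something else is named, and a barrier is counted from the reactant at its lowest located minimum.

Now the barriers. With the saddle point and the minima on both sides kept as optimised at B3LYP-D3(BJ)/def2-SVP, the barrier in electronic energy above the reactant at its lowest located minimum in the gas phase comes to 34.7 kcal/mol at B3LYP-D3(BJ)/def2-SVP, 35.4 kcal/mol at B3LYP/def2-SVP, 36.0 kcal/mol at B3LYP-D3(BJ)/def2-TZVP, 38.1 kcal/mol at ωB97M-V/def2-TZVP and 37.7 kcal/mol at ωB97X-D/6-311+G(d,p).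

Next, where does the product lie? At the geometry's own level I find a reaction energy of -3.2 kcal/mol in electronic energy between the separate, relaxed molecules of the two sides at B3LYP-D3(BJ)/def2-SVP in the gas phase. The next level has a reaction energy of -4.4 kcal/mol in electronic energy between the separate, relaxed molecules of the two sides at B3LYP/def2-SVP//B3LYP-D3(BJ)/def2-SVP in the gas phase. After that the calculation gives a reaction energy of -3.3 kcal/mol in electronic energy between the separate, relaxed molecules of the two sides at B3LYP-D3(BJ)/def2-TZVP//B3LYP-D3(BJ)/def2-SVP in the gas phase. Then comes a reaction energy of -2.6 kcal/mol in electronic energy between the separate, relaxed molecules of the two sides at ωB97M-V/def2-TZVP//B3LYP-D3(BJ)/def2-SVP in the gas phase. The remaining level has a reaction energy of -2.5 kcal/mol in electronic energy between the separate, relaxed molecules of the two sides at ωB97X-D/6-311+G(d,p)//B3LYP-D3(BJ)/def2-SVP in the gas phase.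

Now the shifts of the barrier, level by level, in the same order. Set against B3LYP-D3(BJ)/def2-SVP, B3LYP/def2-SVP//B3LYP-D3(BJ)/def2-SVP moves the barrier, counted from the reactant at its lowest located minimum, by 0.8 kcal/mol, which counts as about the same, both in electronic energy in the gas phase. Set against B3LYP-D3(BJ)/def2-SVP, B3LYP-D3(BJ)/def2-TZVP//B3LYP-D3(BJ)/def2-SVP raises the barrier, counted from the reactant at its lowest located minimum, by 1.3 kcal/mol, both in electronic energy in the gas phase. Set against B3LYP-D3(BJ)/def2-SVP, ωB97M-V/def2-TZVP//B3LYP-D3(BJ)/def2-SVP raises the barrier, counted from the reactant at its lowest located minimum, by 3.4 kcal/mol, both in electronic energy in the gas phase. Set against B3LYP-D3(BJ)/def2-SVP, ωB97X-D/6-311+G(d,p)//B3LYP-D3(BJ)/def2-SVP raises the barrier, counted from the reactant at its lowest located minimum, by 3.0 kcal/mol, both in electronic energy in the gas phase.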